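The reaction as drawn is `CS[C:6]([O:8][CH2:5][C:2](c1ccc([N+](=O)[O-])cc1)=[CH2:1])=[S:9]>>CS[C:6](=[O:8])[S:9][CH2:1][C:2](c1ccc([N+](=O)[O-])cc1)=[CH2:5]`. A nitrophenyl group sits on C2, the central carbon of the three-carbon unit C1, C2, C5, and a methylthio group sits on C6, which also bears O8 and S9. C5 is bonded to O8, while C1 is the methylene end of the double bond to C2. S9-C1 forms and O8-C5 breaks. C6-O8 rises to a double bond and S9-C6 drops to a single bond, while C5-C2 rises to a double bond and C2-C1 drops to a single bond. The step drawn here, read from left to right, is a concerted [3,3] rearrangement of an O-allylic thiono compound to the S-allylic thiolo compound. At the saddle point the six reacting atoms form a ring in a boat.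

The forecaster reasoned that the nitrophenyl group would neither much help nor much hinder the step. It thought that C2 would be a node for the shifting electrons. The methylthio group was expected to soften the carbon-sulfur double bond slightly and to help the attack by sulfur. The forecaster argued that a strong carbon-oxygen single bond would loosen early while the carbon-sulfur bond would be only partly formed. It expected a clearly downhill reaction because a carbonyl would be a much better pi bond than a thiocarbonyl.

An energy needs a convention. Barriers are counted from the reactant at its lowest located minimum; unless something else is named they are given in electronic energy, in the gas phase, at ωB97M-V/def2-TZVP//B3LYP-D3(BJ)/def2-SVP. The climb from the reactant comes out as a barrier in electronic energy above the reactant at its lowest located minimum at ωB97M-V/def2-TZVP//B3LYP-D3(BJ)/def2-SVP in the gas phase that comes to 29.6 kcal/mol. The blind forecast of 30.0 kcal/mol for the barrier in electronic energy above the reactant at its lowest located minimum at ωB97M-V/def2-TZVP//B3LYP-D3(BJ)/def2-SVP in the gas phase was 0.4 kcal/mol too high, which counts as a hit.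

The kinds of energy can now be taken in turn. The first correction leads to a barrier in electronic energy with zero-point energy above the reactant at its lowest located minimum at ωB97M-V/def2-TZVP//B3LYP-D3(BJ)/def2-SVP in the gas phase that comes to 28.3 kcal/mol. The enthalpy of activation is the enthalpy difference between the saddle point and the reactant, built from the electronic energy with zero-point and thermal terms. For this step the calculation has a barrier in enthalpy above the reactant at its lowest located minimum at ωB97M-V/def2-TZVP//B3LYP-D3(BJ)/def2-SVP in the gas phase that comes to 28.0 kcal/mol. Free energy comes next, with a barrier in free energy (harmonic, 1 atm) above the reactant at its lowest located minimum at ωB97M-V/def2-TZVP//B3LYP-D3(BJ)/def2-SVP in the gas phase that comes to 29.5 kcal/mol. The treatment of the low modes brings a barrier in free energy (low modes after Grimme, 1 atm) above the reactant at its lowest located minimum at ωB97M-V/def2-TZVP//B3LYP-D3(BJ)/def2-SVP in the gas phase that comes to 28.9 kcal/mol.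

Other levels come next. On the geometries optimised at B3LYP-D3(BJ)/def2-SVP, the saddle point's and those of the minima on both sides, the barrier in electronic energy above the reactant at its lowest located minimum in the gas phase comes to 23.8 kcal/mol at B3LYP-D3(BJ)/def2-SVP, 24.2 kcal/mol at B3LYP/6-31G(d), 26.3 kcal/mol at PBE0-D3(BJ)/def2-SVP and 29.6 kcal/mol at ωB97M-V/def2-TZVP.

A continuum medium comes last. Going from the gas phase to the SMD (solvation model based on density) continuum model of acetonitrile at B3LYP-D3(BJ)/def2-SVP, in electronic energy, lowers the barrier, counted from the reactant at its lowest located minimum, by 1.2 kcal/mol.

The path ends with a reaction energy in electronic energy between the minima at the two ends of the path at ωB97M-V/def2-TZVP//B3LYP-D3(BJ)/def2-SVP in the gas phase that comes to -12.0 kcal/mol. The separated species show a reaction energy in electronic energy between the separate, relaxed molecules of the two sides at ωB97M-V/def2-TZVP//B3LYP-D3(BJ)/def2-SVP in the gas phase that comes to -13.5 kcal/mol. The blind forecast of -15.0 kcal/mol for the reaction energy in electronic energy between the separate, relaxed molecules of the two sides at ωB97M-V/def2-TZVP//B3LYP-D3(BJ)/def2-SVP in the gas phase was 1.5 kcal/mol too low, which counts as a hit.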